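In `C[Si](C)(C)C[N+:7]([CH-:9][CH:6]=[CH2:4])=[CH2:8]>>C[Si](C)(C)C[N:7]1[CH:9]=[CH:6][CH2:4][CH2:8]1`, no bond has to be broken outright and the bond to be made is C8-C4. As drawn, from left to right, this step is a 1,5-electrocyclisation of a C-vinyl azomethine ylide. The reactant `[CH2:4]=[CH:6][CH-:9][N+:7](=[CH2:8])C[Si](C)(C)C` is an open chain with a formal positive charge on N7 and a formal negative charge on C9. N7 carries three carbon substituents: C8, a methylene end joined to it by a double bond; C9, a carbon with one hydrogen joined to it by a single bond; and the methylene carbon of the trimethylsilylmethyl group. C9 is bonded to C6, which bears one hydrogen, and C6 is joined by a double bond to C4, the second methylene end. The two carbons that meet each bear two hydrogens and no other substituent. C8-C4 closes the chain. N7-C8 drops to a single bond, C6-C4 drops to a single bond, and C9-C6 rises to a double bond. The product `C[Si](C)(C)C[N:7]1[CH:9]=[CH:6][CH2:4][CH2:8]1` is a neutral five-membered ring of N7 and four carbons, and C9 of its double bond is attached to N7. A barrier is counted from the reactant at its lowest located minimum; the structures are the gas-phase ones throughout, and a solvent model is laid on them in single-point calculations; one level serves throughout, B3LYP-D3(BJ)/def2-SVP, and the energies are electronic. The barrier of this step is 12.9 kcal/mol in a conductor-like polarizable continuum model of acetonitrile, 12.4 kcal/mol in the SMD (solvation model based on density) continuum model of acetonitrile: a change of -0.5 kcal/mol. Across the 169 steps counted in this class, the barrier shifts by a median of -0.5 kcal/mol, in eight of ten steps by -0.6 kcal/mol to -0.3 kcal/mol; this step is one of the counted; it lies within that span. When a further step of the class is taken up, to get the barrier in the SMD model of acetonitrile, take 0.5 kcal/mol off the one in the conductor-like model of acetonitrile, the margin being 0.2 kcal/mol, the farthest that the span runs from its median; the margin speaks of the shift alone and leaves open whether either model is right. For the step at hand, 12.9 kcal/mol less 0.5 kcal/mol gives 12.4 kcal/mol, the very value computed in the SMD model of acetonitrile, to the tenth; had nothing been taken off, 0.5 kcal/mol would lie between the two.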